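`CC(C)C[C@@H:9]([C:8](=[O:1])[O-:7])[N+:6]([O-])=[O:3]`

Start with C9, the carbon where everything happens. It carries a hydrogen, an isobutyl chain, the nitro group through N6 and the carboxylate group through C8, and C8 bears the two oxygens O1 and O7. The reaction as drawn is `CC(C)C[C@@H:9]([C:8](=[O:1])[O-:7])[N+:6]([O-])=[O:3]>>CC(C)C/[CH:9]=[N+:6](\[O-])[O-:3].[C:8](=[O:1])=[O:7]`. The step drawn here, read from left to right, is a loss of carbon dioxide from a nitroacetate anion. One bond breaks, C8-C9, and C8 leaves with both its oxygens as carbon dioxide. In the drawing O7-C8 rises to a double bond, C9-N6 rises to a double bond and N6-O3 drops to a single bond. One anion goes in, and one anion and one neutral molecule come out. The formal negative charge drawn on O7 in the reactant is gone from that atom, and O3 carries one in the product.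

The forecaster reasoned that the electron pair left on C9 should flow into the nitro group as C8 departs. It argued that this should make the loss easier than from a plain alkyl carboxylate, which would leave a bare carbanion. For the far end of the step, the forecaster expected stable carbon dioxide and a stabilised anion to roughly balance the lost carbon-carbon bond and some solvation. It concluded that the step should end slightly downhill in electronic energy.

Now to the height of the climb. Here the level is ωB97M-V/def2-TZVP//B3LYP-D3(BJ)/ma-def2-SVP (with p functions on hydrogen) in a conductor-like polarizable continuum model of water, energies are told in electronic energy and a barrier is measured from the reactant at its lowest located minimum, save where something else is named; the geometries were optimised in that medium too. The saddle point comes out with a barrier of 19.2 kcal/mol above the reactant at its lowest located minimum, in electronic energy at ωB97M-V/def2-TZVP//B3LYP-D3(BJ)/ma-def2-SVP (with p functions on hydrogen) in a conductor-like polarizable continuum model of water. The blind forecast of 22.0 kcal/mol for the barrier in electronic energy above the reactant at its lowest located minimum at ωB97M-V/def2-TZVP//B3LYP-D3(BJ)/ma-def2-SVP (with p functions on hydrogen) in a conductor-like polarizable continuum model of water was 2.8 kcal/mol too high.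

That figure can be restated in other kinds of energy. Zero-point energy is the energy of vibration that a molecule keeps even in its lowest state. With that term counted, the calculation arrives at a barrier of 17.0 kcal/mol above the reactant at its lowest located minimum, in electronic energy with zero-point energy at ωB97M-V/def2-TZVP//B3LYP-D3(BJ)/ma-def2-SVP (with p functions on hydrogen) in a conductor-like polarizable continuum model of water. Enthalpy brings a barrier of 17.3 kcal/mol above the reactant at its lowest located minimum, in enthalpy at ωB97M-V/def2-TZVP//B3LYP-D3(BJ)/ma-def2-SVP (with p functions on hydrogen) in a conductor-like polarizable continuum model of water. The next kind of energy yields a barrier of 16.9 kcal/mol above the reactant at its lowest located minimum, in free energy (harmonic, 1 atm) at ωB97M-V/def2-TZVP//B3LYP-D3(BJ)/ma-def2-SVP (with p functions on hydrogen) in a conductor-like polarizable continuum model of water. Treating the low modes differently leaves a barrier of 16.8 kcal/mol above the reactant at its lowest located minimum, in free energy (low modes after Grimme, 1 atm) at ωB97M-V/def2-TZVP//B3LYP-D3(BJ)/ma-def2-SVP (with p functions on hydrogen) in a conductor-like polarizable continuum model of water. With the standard state changed, the harmonic figure is a barrier of 16.9 kcal/mol above the reactant at its lowest located minimum, in free energy (harmonic, 1 M) at ωB97M-V/def2-TZVP//B3LYP-D3(BJ)/ma-def2-SVP (with p functions on hydrogen) in a conductor-like polarizable continuum model of water. The low-mode treatment at that standard state yields a barrier of 16.8 kcal/mol above the reactant at its lowest located minimum, in free energy (low modes after Grimme, 1 M) at ωB97M-V/def2-TZVP//B3LYP-D3(BJ)/ma-def2-SVP (with p functions on hydrogen) in a conductor-like polarizable continuum model of water.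

Next comes the choice of method. Level after level on the same structures (the saddle point and the minima on both sides, from B3LYP-D3(BJ)/ma-def2-SVP (with p functions on hydrogen)), the barrier in electronic energy above the reactant at its lowest located minimum in a conductor-like polarizable continuum model of water reads 15.6 kcal/mol at B3LYP-D3(BJ)/ma-def2-SVP (with p functions on hydrogen), 17.4 kcal/mol at M06-2X/def2-TZVP, 17.0 kcal/mol at PBE0-D3(BJ)/def2-TZVP, 18.1 kcal/mol at ωB97X-D/def2-TZVP and 19.2 kcal/mol at ωB97M-V/def2-TZVP.

Last comes the medium. Going from the gas phase to a conductor-like polarizable continuum model of dichloromethane at B3LYP-D3(BJ)/ma-def2-SVP (with p functions on hydrogen), both on the geometries optimised in a conductor-like polarizable continuum model of water, in electronic energy, raises the barrier, counted from the reactant at its lowest located minimum, by 3.6 kcal/mol. Likewise, going from the gas phase to a conductor-like polarizable continuum model of acetonitrile at B3LYP-D3(BJ)/ma-def2-SVP (with p functions on hydrogen), both on the geometries optimised in a conductor-like polarizable continuum model of water, in electronic energy, raises the barrier, counted from the reactant at its lowest located minimum, by 3.9 kcal/mol. In the final case, going from the gas phase to a conductor-like polarizable continuum model of water at B3LYP-D3(BJ)/ma-def2-SVP (with p functions on hydrogen), both on the geometries optimised in a conductor-like polarizable continuum model of water, in electronic energy, raises the barrier, counted from the reactant at its lowest located minimum, by 4.0 kcal/mol.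

That leaves where the step leads. The path shows a reaction energy that comes to 9.3 kcal/mol between the minima at the two ends of the path, in electronic energy at B3LYP-D3(BJ)/ma-def2-SVP (with p functions on hydrogen) in a conductor-like polarizable continuum model of water. It also shows a reaction energy that comes to 10.2 kcal/mol between the minima at the two ends of the path, in electronic energy at ωB97M-V/def2-TZVP//B3LYP-D3(BJ)/ma-def2-SVP (with p functions on hydrogen) in a conductor-like polarizable continuum model of water. The step has a reaction energy that comes to 15.9 kcal/mol between the separate, relaxed molecules of the two sides, in electronic energy at ωB97M-V/def2-TZVP//B3LYP-D3(BJ)/ma-def2-SVP (with p functions on hydrogen) in a conductor-like polarizable continuum model of water. Concerning the energy of the two sides, the blind forecast of -3.0 kcal/mol for the reaction energy in electronic energy between the separate, relaxed molecules of the two sides at ωB97M-V/def2-TZVP//B3LYP-D3(BJ)/ma-def2-SVP (with p functions on hydrogen) in a conductor-like polarizable continuum model of water was 18.9 kcal/mol too low.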